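`C=CC[N+:3](=[CH2:2])[O-:1].COC(OC)[CH:7]=[CH2:5]`

Five atoms make up the ring in which the bonds change: O1, N3 and C2 of one molecule, C5 and C7 of the other. The reaction as drawn runs `C=CC[N+:3](=[CH2:2])[O-:1].COC(OC)[CH:7]=[CH2:5]>>C=CC[N:3]1[CH2:2][CH2:5][C@H:7](C(OC)OC)[O:1]1`.

As drawn, from left to right, this step is a 1,3-dipolar cycloaddition of a nitrone to an alkene.

In the nitrone `C=CC[N+:3](=[CH2:2])[O-:1]`, N3 carries the allyl group and a formal positive charge. It is double-bonded to the methylene carbon C2 and single-bonded to O1, which carries a formal negative charge. In the alkene `[CH2:5]=[CH:7]C(OC)OC`, a double bond joins the methylene end C5 to C7, and C7 bears the dimethoxymethyl group.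

Reading the labels across the arrow, C2 is joined to C5 and O1 to C7, so a ring closes. C2-C5 forms and O1-C7 forms. C2-N3 drops to a single bond. C5-C7 drops to a single bond. Around the ring of the drawn product the sequence is N3, C2, C5, C7, O1 and back to N3. N3 keeps its allyl group, C7 keeps the dimethoxymethyl group, and neither N3 nor O1 carries a formal charge there. The calculation finds the transition state in its exo form, with the dimethoxymethyl group as the reference group.

Two conventions hold from here on. For the energies, unless something else is named, an energy here is an electronic energy at B3LYP-D3(BJ)/def2-SVP in the gas phase and a barrier is counted from the complex of the two partners. For the bonds, by bond order is meant the Wiberg bond order in the IAO basis.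

The atom pairs to look at are C2 with C5 and O1 with C7. 2% into the stretch of the path in which the bonds change, the electronic energy at B3LYP-D3(BJ)/def2-SVP in the gas phase stands at 4.0 kcal/mol above the complex of the two partners; C2-C5 is 2.84 Å long (bond order 0.05), O1-C7 is 2.61 Å long (0.05).

Where does the transition state lie? The transition state lies at 50% of the stretch of the path in which the bonds change.

How high does it stand? Reaching it takes a 12.1 kcal/mol barrier in electronic energy above the complex of the two partners at B3LYP-D3(BJ)/def2-SVP in the gas phase. Beside that number stands a 15.3 kcal/mol barrier in electronic energy above the complex of the two partners at ωB97M-V/def2-TZVP//B3LYP-D3(BJ)/def2-SVP in the gas phase.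

Is this transition state early or late? Early or late is judged here by the bond orders: on average the two forming bonds have come 37% of their way at the transition state (early under 40%, late over 60%), which makes it early; the place on the way, in per cent of the stretch, is a second measure.

Along the path the bonds change in one stage.

The pairs to look at once again are C2 with C5 and O1 with C7. 74% into the stretch of the path in which the bonds change, the electronic energy at B3LYP-D3(BJ)/def2-SVP in the gas phase stands at 1.5 kcal/mol above the complex of the two partners; C2-C5 is 1.77 Å long (bond order 0.81), O1-C7 is 1.96 Å long (0.61). At 74% of that stretch the path is not yet at its end: the energy there lies 27.9 kcal/mol above the minimum at the product end of the path. The calculation finds a -26.4 kcal/mol reaction energy in electronic energy between the minima at the two ends of the path at B3LYP-D3(BJ)/def2-SVP in the gas phase.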